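The bonds that have to be made and broken in `CC[C@@:1]12O[C@@H:2]([CH:9]=[CH:3]1)[C:4](C(F)(F)F)=[C:5]2C(F)(F)F>>CC[c:1]1o[cH:2][cH:9][cH:3]1.FC(F)(F)[C:4]#[C:5]C(F)(F)F` are named by the labels on its atoms: C1-C5 and C2-C4 are the two to break.

As drawn, from left to right, this step is a retro-Diels-Alder loss of an alkyne from a 7-oxanorbornadiene to a furan.

What is the reactant built from? It is a bicycle of seven skeleton atoms, six carbons and one oxygen. C1 and C2 are the bridgeheads, and three bridges join them: the oxygen atom, the unit C3 and C9, and the unit C5 and C4. Each of the two carbon bridges holds a double bond, C3-C9 in one and C4-C5 in the other. C1 is bonded to C3 and C5, while C2 is bonded to C9 and C4.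

What sits at the reacting atoms? C1 bears an ethyl group and C2 a hydrogen, so the two bridgeheads differ. C3 and C9 each bear a hydrogen. C4 and C5 each bear a trifluoromethyl group, so that bridge is the same at both ends.

Which bonds are made? The drawing holds no bond between a pair of atoms that were unbonded in the reactant. Four bonds between neighbours change their order instead. C1-C3 rises to a double bond, and so does C9-C2. C3-C9 drops to a single bond. C4-C5 rises to a triple bond.

What comes apart, and what is new? Loss of C1-C5 and C2-C4 frees the bridge of C4 and C5, so one molecule becomes two. The two carbon-oxygen bonds stay in place, and the five-membered ring of the oxygen, C1, C3, C9 and C2 remains as the new furan, with its ethyl group on C1 and its hydrogen on C2. The departing alkyne carries a trifluoromethyl group at each end.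

In this class one molecule passes through the saddle point; level, geometries and harmonic frequencies: B3LYP-D3(BJ)/def2-SVP; an ideal gas, 298.15 K, 1 atm; barriers count from the reactant at its lowest located minimum.

Added here are the changes in zero-point energy and thermal enthalpy and the entropy term, which is minus the temperature times the change in entropy.

In electronic energy 32.1 kcal/mol, in free energy 28.9 kcal/mol: this reaction's correction comes to -3.2 kcal/mol.

The entropy term alone comes to -1.6 kcal/mol: a single molecule keeps its translation and nearly all its rotation on the way to the saddle point.

Over 196 counted reactions of the class: a median of -3.8 kcal/mol, -4.4 kcal/mol to -3.0 kcal/mol for four in five; here it lies inside that range.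

A margin of 0.8 kcal/mol around the electronic barrier less 3.8 kcal/mol took in at least four in five of these reactions: keep it for a further reaction.

32.1 kcal/mol less 3.8 kcal/mol leaves 28.3 kcal/mol; computed: 28.9 kcal/mol; the gap, 0.6 kcal/mol, lies inside the margin.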